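Before any number, I read the drawing: `C[C@H](CCC[C@]1([C@H]2CC[C@@]([C:4]([O-:1])=O)(CO1)O2)C)C(/C=C(/C(C)C)C)=O.C[CH2:8][Br:3]>>C[C@@]1(CCC[C@@H](C)C(=O)/C=C(\C)C(C)C)OC[C@@]2(CC[C@H]1O2)[C:4](=O)[O:1][CH2:8]C.[Br-:3]`. O1 is the negatively charged oxygen of the carboxylate on C4, and C4 sits on a ring carbon that also carries a ring oxygen. C8 is the methylene carbon of the bromoethane, with Br3 and a methyl group on it. The ketone in the side chain and its carbon-carbon double bond are drawn unchanged on both sides. In the product, O1-C8 is a new bond, C8-Br3 is lost, and the bromine stands alone as bromide.

The step is a halide displacement at carbon by a carboxylate.

How high is the barrier for this step, and what exactly does a quoted figure refer to? Which kind of energy belongs with it, and where should the count begin: with the two molecules apart, or with the two held together as a pair?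

For a working convention, energies are gas-phase electronic energy, counted from the isolated molecules, unless said otherwise. The source of both geometries and energies is OrbMol v2, a neural network potential.

On that convention this step has a barrier of 2.1 kcal/mol, in electronic energy, above the separate molecules. Now for the bill with heat and vibrations included. In free energy the same saddle point stands at a barrier of 14.6 kcal/mol, in free energy (Grimme's treatment of low modes, 1 atm and 298 K), above the separate molecules. The barrier counted from the separate molecules goes up by 12.5 kcal/mol once free energy takes the place of electronic energy. The low-mode treatment gives each vibration an entropy between that of a harmonic oscillator and that of a free rotor, closer to the rotor the softer the vibration, and it leaves zero-point energy and enthalpy harmonic. The path was followed from a single starting conformer.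

Next comes the question of the zero. Counting from the pair, the step shows a barrier of 15.2 kcal/mol, in electronic energy, above the complex of the two partners. From the partners' complex the electronic barrier is 13.1 kcal/mol higher than from the isolated molecules. With the pair as zero once again, the free-energy figure is a barrier of 15.6 kcal/mol, in free energy, above the partners' complex. The potential was built to copy ωB97M-V/def2-TZVPD.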